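Look at the step as drawn, and start with what sits on the reacting atoms: `[CH:3]#[N+:4][O-:5].CC(C)(Br)[CH:8]=[O:6]>>CC(C)(Br)[C@@H:8]1[O:5][N:4]=[CH:3][O:6]1`. In the left-hand molecule, C3 carries one hydrogen and a triple bond to N4. N4 bears the positive charge, and O5, bonded to N4, bears the negative charge. In the second molecule, C8 is the carbonyl carbon: it carries one hydrogen and a double bond to O6, and next to it stands a carbon with two methyl groups and a bromine atom. Which bonds must change? C3-O6 forms, O5-C8 forms, C3-N4 drops to a double bond, and O6-C8 drops to a single bond. The product's ring runs through C8, O5, N4, C3 and O6.

As drawn, from left to right, this step is a 1,3-dipolar cycloaddition of a nitrile oxide to a carbonyl group.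

At the saddle point the reacting atoms form a ring of five atoms. Where was that structure found? The saddle point and the minima on both sides were optimised at B3LYP-D3(BJ)/def2-SVP, and every other level here is a single point on those geometries. That leaves you with open questions. How far does the barrier of this one saddle point differ from level to level? What does the dispersion term do to it? And what does each level give for the reaction energy?

Before any number, you need the convention: energies are given in electronic energy at B3LYP-D3(BJ)/def2-SVP in the gas phase and a barrier is counted from the separated molecules, unless something else is named.

Take the dispersion term first: at B3LYP-D3(BJ)/def2-SVP, in electronic energy, the D3(BJ) dispersion term lowers the barrier, counted from the separated molecules, by 5.2 kcal/mol. Now for a level that differs in both functional and basis set: in electronic energy in the gas phase, the change from B3LYP-D3(BJ)/def2-SVP to M06-2X/def2-TZVP//B3LYP-D3(BJ)/def2-SVP raises the barrier, counted from the separated molecules, by 4.9 kcal/mol. Then comes a new functional on the original basis set: in electronic energy in the gas phase, the change from B3LYP-D3(BJ)/def2-SVP to PBE0-D3(BJ)/def2-SVP//B3LYP-D3(BJ)/def2-SVP moves the barrier, counted from the separated molecules, by 0.5 kcal/mol: the two values count as about the same. Finally, you take that functional again, this time with the other basis set: in electronic energy in the gas phase, the change from B3LYP-D3(BJ)/def2-SVP to PBE0-D3(BJ)/def2-TZVP//B3LYP-D3(BJ)/def2-SVP raises the barrier, counted from the separated molecules, by 2.2 kcal/mol.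

So how high is the barrier itself? Level after level on the same structures (the saddle point and the minima on both sides, from B3LYP-D3(BJ)/def2-SVP), the barrier in electronic energy above the separated molecules in the gas phase reads 11.4 kcal/mol at B3LYP-D3(BJ)/def2-SVP, 16.6 kcal/mol at B3LYP/def2-SVP, 16.3 kcal/mol at M06-2X/def2-TZVP, 11.9 kcal/mol at PBE0-D3(BJ)/def2-SVP and 13.6 kcal/mol at PBE0-D3(BJ)/def2-TZVP.

Now the reaction energies, which compare the product with the two starting molecules, taken in the same order of levels. The calculation gives a -32.9 kcal/mol reaction energy in electronic energy between the separate, relaxed molecules of the two sides at B3LYP-D3(BJ)/def2-SVP in the gas phase. Beside it stands a -28.1 kcal/mol reaction energy in electronic energy between the separate, relaxed molecules of the two sides at B3LYP/def2-SVP//B3LYP-D3(BJ)/def2-SVP in the gas phase. Next comes a -39.3 kcal/mol reaction energy in electronic energy between the separate, relaxed molecules of the two sides at M06-2X/def2-TZVP//B3LYP-D3(BJ)/def2-SVP in the gas phase. The two remaining values are a -38.8 kcal/mol reaction energy in electronic energy between the separate, relaxed molecules of the two sides at PBE0-D3(BJ)/def2-SVP//B3LYP-D3(BJ)/def2-SVP in the gas phase and a -37.7 kcal/mol reaction energy in electronic energy between the separate, relaxed molecules of the two sides at PBE0-D3(BJ)/def2-TZVP//B3LYP-D3(BJ)/def2-SVP in the gas phase.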